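`C=C/[CH:8]=[N+:2](/C)[CH2-:3].OC[C:4]#[CH:5]`

The ylide `C=C/[CH:8]=[N+:2](\[CH2-:3])C` has a vinyl group on C8, a methyl group on N2 and a bare methylene end at C3, with a formal positive charge on N2 and a formal negative charge on C3. Its partner is an alkyne with a hydrogen on C5 and the varied group on C4. The hydroxymethyl member uses `[CH:5]#[C:4]CO`, and the methoxy member uses `[CH:5]#[C:4]OC`. In the first, a methylene carbon stands between C4 and the hydroxyl oxygen; in the second, an oxygen is bonded directly to C4. The hydroxymethyl member runs as `C=C/[CH:8]=[N+:2](/C)[CH2-:3].OC[C:4]#[CH:5]>>C=C[C@H:8]1[N:2](C)[CH2:3][CH:5]=[C:4]1CO`. Two new bonds form, C8-C4 and C3-C5, and a five-membered ring closes. C8-N2 drops to a single bond, and C4-C5 remains as the double bond of the ring. The methoxy member gives `C=C[C@H:8]1[C:4](OC)=[CH:5][CH2:3][N:2]1C` by the same bond changes. The change therefore sits on C4, an atom that gains a bond.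

The forecaster reasoned that C3 would be the more nucleophilic end of the ylide. It thought the hydroxymethyl group would neither donate nor withdraw strongly through the triple bond. The free hydroxyl might also lean toward the dipole and offer a mild stabilising contact. The forecaster expected the methoxy group to push electron density into the triple bond and to raise the empty orbital of the alkyne. It reasoned that C3 would then have to join the most nucleophilic alkyne carbon C5, and that this mismatch would weaken the favourable orbital interaction. The forecaster thought the oxygen lone pairs would also repel the charge of the dipole. It concluded that the hydroxymethyl alkyne would have the lower barrier, and it guessed a figure for the gap as well.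

Here the level is ωB97M-V/def2-TZVP//B3LYP-D3(BJ)/def2-SVP in the gas phase, energies are told in electronic energy and a barrier is measured from the separated molecules, save where something else is named. The blind forecast that the hydroxymethyl member would have the lower barrier holds: the barrier in electronic energy above the separated molecules at ωB97M-V/def2-TZVP//B3LYP-D3(BJ)/def2-SVP in the gas phase for the hydroxymethyl member, -0.9 kcal/mol, is lower than that for the methoxy member, 1.0 kcal/mol. On the size of the gap, the blind forecast of 3.0 kcal/mol for the gap by which the hydroxymethyl member would lie below the other, both barriers taken in electronic energy above the separated molecules at ωB97M-V/def2-TZVP//B3LYP-D3(BJ)/def2-SVP in the gas phase, came out 1.1 kcal/mol too large, which counts as a hit. In the calculation, the barrier in electronic energy above the separated molecules at ωB97M-V/def2-TZVP//B3LYP-D3(BJ)/def2-SVP in the gas phase of the hydroxymethyl member lies 1.9 kcal/mol below that of the methoxy member.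

At each transition state the reacting atoms form a ring of five atoms. The bond orders are of Wiberg's kind, in the IAO basis, at B3LYP-D3(BJ)/def2-SVP. The varied group stands on C4. The bonds to ask about are C8-C4 and then C3-C5. The two members are about the same in the mean share of their change in bond order that the two forming bonds have made, the share of its change in bond order that C8-C4 has made and the share of its change in bond order that C3-C5 has made, all at the transition state. The transition state is early in both members.

How evenly do the two forming bonds change? Here the synchronicity at the transition state of the hydroxymethyl member, 0.75, is smaller than that at the transition state of the methoxy member, 0.96. In the methoxy member, C3-C5 and C8-C4 are about equally far along at the transition state of the methoxy member.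

Where does the step end? In the computed energies, the reaction energy in electronic energy between the separate, relaxed molecules of the two sides at ωB97M-V/def2-TZVP//B3LYP-D3(BJ)/def2-SVP in the gas phase for the methoxy member, -92.5 kcal/mol, is lower than that for the hydroxymethyl member, -83.9 kcal/mol. For comparison, the barrier in electronic energy above the separated molecules at B3LYP-D3(BJ)/def2-SVP in the gas phase for the hydroxymethyl member, -3.1 kcal/mol, is lower than that for the methoxy member, -0.1 kcal/mol.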